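How high is the barrier of the step `OC(=O)[C@H]([C@@H](C)CC)NC(=O)[C@]1(NC(c2ccc(cc2)-[c:9]2[n:4][n:2][c:11]([n:7][n:10]2)C)=O)CC[C@H]2[C@@H]([C@H]21)C(O)=O.[CH:6]1=[CH:8]CC1>>C([C@H](C)[C@H](NC(=O)[C@]1([C@@H]2[C@H]([C@@H]2CC1)C(=O)O)NC(=O)c1ccc(cc1)[C@:9]12[N:4]=[N:2][C@@:11](C)([C@@H:6]3CC[C@H:8]23)[N:7]=[N:10]1)C(=O)O)C`, and how long are C9-C8 and C11-C6 at its transition state?

The forecaster reasoned that both new carbon-carbon bonds should form in one step between the tetrazine carbons C9 and C11 and the alkene carbons C8 and C6. The forecaster was given the drawings, the changing bonds, the method and what was asked, but no number. It reasoned that the four nitrogens should make the tetrazine electron-poor and lower its acceptor orbital. The para-amide aryl group on C9 was thought to lower that orbital slightly further, and the methyl group on C11 was expected to raise it a little. The forecaster thought that the cyclobutene double bond should pyramidalize fairly easily and distort at a lower cost than an open alkene. It argued that the cyclobutene would be no especially electron-rich partner. The forecaster assumed that the tetrazine would have to pucker. The forecaster inferred one value for the barrier from these arguments.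

The forecaster reasoned that a clearly exothermic step should have a fairly early transition state, with both forming bonds in the usual range. It expected mild asynchrony from the unsymmetrical substitution. It argued that C11-C6 should be the shorter of the two forming bonds. The forecaster reasoned that negative charge and radical character could then remain at C9, where the aryl group should delocalize them. It thought that the aryl-bearing carbon would resist pyramidalizing early.

Now the structures as drawn. The tetrazine of the substrate is a six-membered ring. Its atoms run C9, N10, N7, C11, N2, N4. C9 bears the aryl group and C11 bears the methyl group. The amide groups and carboxylic acid groups of the substrate stand apart from the bonds that change. In the product C9 is bonded to C8 and C11 is bonded to C6. C8-C6 has dropped to a single bond there, and N10-N7 and N2-N4 are drawn as double bonds.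

The drawing shows a cycloaddition of an alkene to a tetrazine, as far as the bicycle that still holds nitrogen.

OrbMol v2 (a neural network potential) gave both geometries and energies. The potential mimics ωB97M-V/def2-TZVPD. Energies and geometries both include a correction from a small network taught on like steps at the potential's target DFT level.

In this answer, energies are gas-phase electronic energy, counted from the partners' complex.

The calculated step has a barrier that comes to 15.3 kcal/mol. The blind forecast of 17.0 kcal/mol for the barrier lay 1.7 kcal/mol too high. The same step carries a -23.1 kcal/mol reaction energy, between the two end minima. The start is one located arrangement of the partners, in one conformer, which need not be the lowest.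

Next comes the transition state itself. GFN2-xTB yielded the Wiberg bond orders and the charges. The alkene bond shows a bond order of 1.52 for C8-C6 in the transition state. The carbon-nitrogen bonds of the ring show a bond order of 1.24 for C9-N10, a bond order of 1.23 for C9-N4 and a bond order of 1.23 for N7-C11, and the remaining one shows a bond order of 1.23 for C11-N2. The two nitrogen-nitrogen bonds stand at a bond order of 1.54 for N10-N7 and a bond order of 1.55 for N2-N4. The two forming bonds stand at a bond order of 0.28 for C9-C8 and a bond order of 0.31 for C11-C6.

Now the lengths. The optimised structure has C9-C8 measuring 2.18 Å at the saddle point. The forecast of 2.28 Å for C9-C8 turned out 0.10 Å too long. At the methyl-bearing carbon it has C11-C6 measuring 2.12 Å at the saddle point. The guess of 2.20 Å for C11-C6 came out 0.08 Å too long.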